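Note to self, ring first: at the saddle point of `CC(=O)OC[CH:6](COC(C)=O)[S:8][S@@:4](C)=[O:5]>>CC(=O)OC[C:6](COC(C)=O)=[S:8].C[S:4][OH:5]` the reacting atoms form a ring of five atoms, running H6, C6, S8, S4, O5 and back to H6.

Now the left side, atom by atom. C6 carries H6, S8 and two identical arms, each a methylene group bearing an acetate ester. S8 is joined to S4, and S4 carries a methyl group and O5, drawn with a double bond. The arms and the methyl group hold no bond that changes. Comparing the two sides of the drawing, H6-O5 forms, while H6-C6 and S8-S4 break. C6-S8 rises to a double bond, and S4-O5 drops to a single bond.

The step drawn here, read from left to right, is a syn elimination of a thiosulfinate over five centres, giving a thiocarbonyl compound and a sulfenic acid.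

The saddle point and the minima on both sides were optimised at B3LYP-D3(BJ)/def2-SVP in gas phase. Every other level in these notes is a single point on those structures. What I want to keep from this step is open until the numbers come in. How high is the barrier at the level of the optimisation? What does going to B3LYP/6-31G(d) do to it, and what does going to ωB97X-D/def2-TZVP do? For these notes, energies are given in electronic energy at B3LYP-D3(BJ)/def2-SVP in the gas phase, unless something else is named, and a barrier is counted from the reactant at its lowest located minimum.

Shifts come before barriers, and the two single points go in the order just named. For the first of them, with B3LYP-D3(BJ)/def2-SVP as the reference, B3LYP/6-31G(d)//B3LYP-D3(BJ)/def2-SVP gives a barrier, counted from the reactant at its lowest located minimum, that is 3.3 kcal/mol higher, in electronic energy in the gas phase. For the second single point, with B3LYP-D3(BJ)/def2-SVP as the reference, ωB97X-D/def2-TZVP//B3LYP-D3(BJ)/def2-SVP gives a barrier, counted from the reactant at its lowest located minimum, that is 10.1 kcal/mol higher, in electronic energy in the gas phase.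

Now the barriers themselves for this saddle point, opening with the reference. The calculation puts the reference at a 15.0 kcal/mol barrier above the reactant at its lowest located minimum, in electronic energy at B3LYP-D3(BJ)/def2-SVP in the gas phase. Next in the row stands an 18.3 kcal/mol barrier above the reactant at its lowest located minimum, in electronic energy at B3LYP/6-31G(d)//B3LYP-D3(BJ)/def2-SVP in the gas phase. The row closes with a 25.1 kcal/mol barrier above the reactant at its lowest located minimum, in electronic energy at ωB97X-D/def2-TZVP//B3LYP-D3(BJ)/def2-SVP in the gas phase.

One more row to write down, for the two ends of the step: the reactant on one side, the thiocarbonyl compound and the sulfenic acid on the other. The reference entry here is a 16.8 kcal/mol reaction energy between the separate, relaxed molecules of the two sides, in electronic energy at B3LYP-D3(BJ)/def2-SVP in the gas phase. Beside it goes a 9.5 kcal/mol reaction energy between the separate, relaxed molecules of the two sides, in electronic energy at B3LYP/6-31G(d)//B3LYP-D3(BJ)/def2-SVP in the gas phase. The last entry is a 19.9 kcal/mol reaction energy between the separate, relaxed molecules of the two sides, in electronic energy at ωB97X-D/def2-TZVP//B3LYP-D3(BJ)/def2-SVP in the gas phase.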